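What barrier does the reaction `Fc1ccc([C:7]#[N+:5][N-:6][C:4](c2ccccc2)=[O:2])cc1>>Fc1ccc(-[c:7]2[o:2][c:4](-c3ccccc3)[n:6][n:5]2)cc1` face, and how far does that barrier differ from one surrounding to another? On the left, C7 carries a para-fluorophenyl group and is joined by a triple bond to N5, which bears a formal plus charge. N5 is bonded to N6, which bears a formal minus charge. N6 is bonded to C4, the carbon of a benzoyl group, so C4 holds a phenyl group and a double bond to O2. The reacting atoms thus form an open chain, C7, N5, N6, C4, O2, with a carbon at one end and an oxygen at the other. Each aryl group stands on a carbon of that chain, and neither nitrogen carries a substituent outside it. On the right stands a five-membered ring of two carbons, two adjacent nitrogens and one oxygen, with no formal charge anywhere. One molecule goes in and one comes out, and no atom is gained or lost. The two ends of the chain have to meet: C7-O2 forms, and it is the one new bond. No bond breaks as drawn. C4-O2 drops to a single bond, and N6-C4 gains double-bond character. C7-N5 changes from the triple bond on the left to a ring bond on the right. Written as arrows, the step is a relay along the chain: the lone pair on N6 enters N6-C4, a pair of C4-O2 enters C7-O2, and a pair of C7-N5 settles on N5. That relay removes the plus charge on N5 and the minus charge on N6.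

Energies are electronic, at B3LYP-D3(BJ)/def2-SVP; the barrier is counted from the minimum at the reactant end of the path; each number in a solvent rests on single points at the gas-phase geometries and is set against the gas phase; 0.5 kcal/mol or less counts as about the same. For this closure of the ring, the calculation finds a barrier of 6.4 kcal/mol in the gas phase. Acetonitrile raises the barrier by 1.7 kcal/mol in the conductor-like model and raises it by 1.9 kcal/mol in SMD. Toluene raises the barrier by 0.9 kcal/mol in the conductor-like model and raises it by 1.5 kcal/mol in SMD. In the conductor-like model the barrier comes out 0.8 kcal/mol higher in acetonitrile than in toluene. Both aryl groups stay on the ring of the product, at C7 and C4. By charge is meant the IAO charge. The labelled atoms are C7 and C4, the carbons bearing the two aryl groups, N5 and N6, the two nitrogens between them, and O2, the carbonyl oxygen; at them C7-O2 forms, C4-O2 drops to a single bond, N6-C4 gains double-bond character and C7-N5 goes from triple bond to ring bond. The labelled atoms bear about as much charge, whatever its sign, at the transition state as at the reactant end of the path. Take 100 steps computed alike whose labelled atoms bear about as much charge, signs aside, at the transition state: acetonitrile in the conductor-like model lowers the barrier in 46 of them, leaves it about the same in 36 and raises it in 18; this step is among the 18 with the higher barrier; in SMD acetonitrile raises this step's barrier.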